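Which bonds have to be made and broken in `COC(=O)[c:6]1c(=O)o[cH:4][cH:1][cH:7]1.CS[CH:9]=[CH2:2]>>COC(=O)[C@:6]12C(=O)O[C@H:4]([CH:1]=[CH:7]1)[C@@H:9](SC)[CH2:2]2`, and what barrier does this step carry? The step drawn here, read from left to right, is a Diels-Alder reaction of a 2-pyrone with an alkene.

C6-C2 forms and C4-C9 forms: these are the two new bonds, each joining an end of the diene to an end of the alkene. Within the diene, C6-C7 drops to a single bond, C1-C4 drops to a single bond, and C7-C1 rises to a double bond. In the alkene, C2-C9 drops to a single bond.

The pyrone `COC(=O)[c:6]1[cH:7][cH:1][cH:4]oc1=O` is a six-membered ring of five carbons and one oxygen, and its diene ends are C6 and C4. C6 carries the methyl ester group and is bonded to the ring carbonyl carbon. C4 carries one hydrogen and is bonded to the ring oxygen. C7 and C1, the inner diene carbons, carry one hydrogen each. The alkene `[CH2:2]=[CH:9]SC` has a methylthio group and one hydrogen on C9, and C2 is its methylene end.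

The product `COC(=O)[C@@:6]12[CH:7]=[CH:1][C@@H:4](OC1=O)[C@@H:9](SC)[CH2:2]2` holds a new six-membered carbon ring made up of C6, C7, C1, C4, C9 and C2, and the ring carbonyl carbon and ring oxygen of the pyrone now link C6 and C4 as a bridge across it. C6 now bears the ester group, the carbonyl carbon, C7 and C2. C4 bears the ring oxygen, its hydrogen, C1 and C9. C9 keeps its methylthio group and hydrogen and is bonded to C4 and C2, and C2 bears two hydrogens and is bonded to C6 and C9.

The two barriers told here count from the separated molecules; in this class two molecules meet at the saddle point; all at B3LYP-D3(BJ)/def2-SVP, geometries and harmonic frequencies too, as ideal gases at 298.15 K and 1 atm each. A Gibbs free energy of activation adds to the electronic barrier the changes in zero-point energy, thermal enthalpy and, times minus the temperature, entropy. This step's barrier is 16.6 kcal/mol in electronic energy and 32.3 kcal/mol in free energy: a correction of +15.7 kcal/mol. Two molecules become one unit at the saddle point, so free motion turns into vibration: the entropy term alone comes to +14.9 kcal/mol. The class is counted over 180 steps: their median correction is +15.5 kcal/mol, and four in five of them fall between +14.8 kcal/mol and +16.3 kcal/mol; the step told here lies inside that range. For a further step of the class: its electronic barrier plus 15.5 kcal/mol, margin 0.8 kcal/mol: enough in at least four of five counted steps. Tried on this step: 16.6 kcal/mol and 15.5 kcal/mol add up to 32.1 kcal/mol; the calculation gives 32.3 kcal/mol: 0.2 kcal/mol off, inside the margin.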